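`COC(OC)[C:4](=[CH2:2])[CH2:9][S@@:3](C)=[O:1]>>COC(OC)[C:4]([CH2:2][O:1][S:3]C)=[CH2:9]`

`COC(=O)C[C:4](=[CH2:2])[CH2:9][S@@:3](C)=[O:1]>>COC(=O)C[C:4]([CH2:2][O:1][S:3]C)=[CH2:9]`

Each of the two reactions drawn here, read from left to right, is a [2,3]-sigmatropic rearrangement of an allylic sulfoxide or selenoxide (the Mislow-Evans type).

The one change between the two structures is the group on C4: the dimethoxymethyl member has a carbon there bearing two methoxy groups and a hydrogen, and the (methoxycarbonyl)methyl member has a methylene carrying a methyl ester. Everything else is shared. In each reactant, S3 holds a methyl group and O1 and is joined through C9 to C4, and C4 is double-bonded to the terminal methylene C2.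

Both reactions run the same way. C2-O1 forms and C9-S3 breaks. C2-C4 drops to a single bond, C4-C9 rises to a double bond, and S3-O1 drops to a single bond. The reacting atoms O1, S3, C9, C4 and C2 form a ring of five atoms at the transition state.

The varied group sits directly on C4, the middle carbon of the allyl unit. On C4 itself no bond forms or breaks as drawn; its neighbours C2 and C9 are the carbons where that happens.

In each product, C2 carries O1, O1 carries S3, S3 keeps its methyl group, and C9 is a terminal methylene on C4. The group on C4 comes through unchanged.

The energies in both media rest on the geometries optimised in the gas phase; either member's barrier starts from the reactant at its lowest located minimum; electronic energy and the level B3LYP-D3(BJ)/def2-SVP hold for every barrier here; at 1.0 kcal/mol or less a gap counts as too close to call. The dimethoxymethyl member's barrier stands at 12.7 kcal/mol and the (methoxycarbonyl)methyl member's at 15.8 kcal/mol in the gas phase: the dimethoxymethyl member has the lower one, by 3.1 kcal/mol. The barriers in a conductor-like polarizable continuum model of toluene are 14.2 kcal/mol for the dimethoxymethyl member and 17.4 kcal/mol for the (methoxycarbonyl)methyl member: the two lie 3.2 kcal/mol apart, and the dimethoxymethyl member has the lower barrier. Between the gas phase and the conductor-like model of toluene the two barriers move by +1.5 kcal/mol (the dimethoxymethyl member) and +1.6 kcal/mol (the (methoxycarbonyl)methyl member); the (methoxycarbonyl)methyl member's barrier less the dimethoxymethyl member's makes a gap of +3.1 kcal/mol before the change and of +3.2 kcal/mol after, a move of 0.1 kcal/mol. For the 156 pairs counted in this class, which 125 reactions make up, the median size of a barrier's move is 1.5 kcal/mol, that of a gap's move 0.2 kcal/mol; 0.6 kcal/mol or less holds for eight of ten gaps; among the 86 pairs with a called gap in the gas phase the order is the same in the conductor-like model of toluene for 77, the other way round for none and too close to call for 9; this pair is among those counted. Where a further pair of the class comes in, the estimate of the gap in the conductor-like model of toluene is the gap in the gas phase, to within 0.6 kcal/mol in eight cases of ten; against a gap's 0.2 kcal/mol, a barrier's own median move is 1.5 kcal/mol: twice as much or more; what is counted is how the change of medium carries through a pair, not the error of the continuum model. Here the gap moves by 0.1 kcal/mol and so lies within the 0.6 kcal/mol that eight of ten keep; and the order stands: the lower barrier is the dimethoxymethyl member's in the gas phase and in the conductor-like model of toluene.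

How often such an estimate holds was counted on some computed cases of the class; for further cases it may hold less often.

On the same geometries the more reliable ωB97M-V/def2-TZVP gives gas-phase barriers of 25.1 kcal/mol for the dimethoxymethyl member and 29.9 kcal/mol for the (methoxycarbonyl)methyl member.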